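The alkene `C[C:9](C)=[CH:7]Br` has two methyl groups on C9 and a bromine on C7, with a single hydrogen beside that bromine. The peracid `Fc1cc(F)cc([C:4](=[O:2])[O:1][OH:5])c1` has the chain C4, O1, O5, H5, with O2 as the carbonyl oxygen on C4, and the ring on C4 bears two fluorines. The whole step as drawn is `C[C:9](C)=[CH:7]Br.Fc1cc(F)cc([C:4](=[O:2])[O:1][OH:5])c1>>C[C:9]1(C)[C@H:7](Br)[O:5]1.Fc1cc(F)cc([C:4]([OH:2])=[O:1])c1`.

As drawn, from left to right, this step is an epoxidation of an alkene by a peracid (the Prilezhaev reaction).

Comparing the two sides, C9-O5 forms, C7-O5 forms, H5-O2 forms, O5-H5 breaks and O5-O1 breaks. In the drawing, C9-C7 drops to a single bond, O1-C4 rises to a double bond and C4-O2 drops to a single bond. So O5 ends up on the alkene carbons and H5 ends up on O2.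

From these structures the forecaster reasoned that O5 would pass to the alkene through one transition state, so the path should run in one stage. It argued that the two methyl groups would make C9 the more nucleophilic end (probably a mistake, since they push π density towards the far carbon, C7) and that the bromine would make C7 the less nucleophilic one. C9-O5 was expected to change before C7-O5. The forecaster thought that the bromine would offset part of the gain from the methyl groups. The forecaster thought that the two fluorines would make the peracid a better electrophile, and it guessed a barrier from that. The forecaster reasoned that a weak oxygen-oxygen bond traded for two strong carbon-oxygen bonds would release plenty of energy, so the transition state should come early.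

Now to the calculation. Here the level is B3LYP-D3(BJ)/def2-SVP in the gas phase, energies are told in electronic energy and a barrier is measured from the complex of the two partners, save where something else is named. The bond orders are of Wiberg's kind, in the IAO basis.

O5 is the atom to watch, along with the atoms it bonds to or leaves: the point at 4% of the stretch of the path in which the bonds change has an electronic energy at B3LYP-D3(BJ)/def2-SVP in the gas phase of 9.1 kcal/mol above the complex of the two partners, with 2.34 Å for C9-O5 (bond order 0.06), 2.45 Å for C7-O5 (0.06), 1.73 Å for H5-O2 (0.10), 1.00 Å for O5-H5 (0.75), 1.52 Å for O5-O1 (0.88).

Where does the transition state lie? The transition state comes at 37% of the stretch of the path in which the bonds change. The blind forecast that the transition state would be early holds: early or late is judged here by the bond orders: on average the several forming and breaking bonds have come 26% of their way at the transition state (early under 40%, late over 60%), which makes it early; the place on the way, in per cent of the stretch, is a second measure. As for the shape of the path, the blind forecast that the path would run in one stage holds: along the path the bonds change in one stage.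

How high is the climb? The calculation gives a barrier that comes to 26.3 kcal/mol in electronic energy above the complex of the two partners at ωB97M-V/def2-TZVP//B3LYP-D3(BJ)/def2-SVP in the gas phase. The path itself has a barrier that comes to 17.0 kcal/mol in electronic energy above the complex of the two partners at B3LYP-D3(BJ)/def2-SVP in the gas phase. The blind forecast of 15.0 kcal/mol for the barrier in electronic energy above the complex of the two partners at B3LYP-D3(BJ)/def2-SVP in the gas phase turned out 2.0 kcal/mol too low, which counts as a hit.

Do the bonds change together or one after the other? Along the path O5-O1 changes before O5-H5. For the hydrogen's new partner, along the path H5-O2 lags behind C9-O5. Along the path H5-O2 and O5-H5 change together. The blind forecast that C9-O5 would change before C7-O5 along the path stays open: the calculation does not settle it.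

H5 and O1 are the atoms to check next: the point at 98% of the stretch of the path in which the bonds change has an electronic energy at B3LYP-D3(BJ)/def2-SVP in the gas phase of 32.5 kcal/mol below the complex of the two partners, with 1.52 Å for C9-O5 (bond order 0.84), 1.62 Å for C7-O5 (0.85), 1.01 Å for H5-O2 (0.69), 1.61 Å for O5-H5 (0.16), 2.33 Å for O5-O1 (0.02). The path goes on beyond the point at 98% of that stretch: the energy there is still 26.2 kcal/mol above the minimum at the product end of the path. The step has a -58.7 kcal/mol reaction energy in electronic energy between the minima at the two ends of the path at B3LYP-D3(BJ)/def2-SVP in the gas phase.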